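Seeing `C=CC[N:5]=[N+:9]=[N-:3].CCOC[C:4]#[CH:8]>>C=CC[n:5]1[n:9][n:3][cH:8][c:4]1COCC`, the forecaster thought first of two new bonds closing one five-membered ring in a single move. As drawn, from left to right, this step is a 1,3-dipolar cycloaddition of an azide to an alkyne. Partner A is `C=CC[N:5]=[N+:9]=[N-:3]`, which bears N3, N5 and N9, and partner B is `[CH:8]#[C:4]COCC`, which bears C4 and C8.

Reading the drawing before anything else: N5 carries the allyl group, C4 carries the ethoxymethyl group, and N3 and C8 are the unsubstituted ends. Two bonds form, N5-C4 and N3-C8. Going round the ring as drawn on the right, the atoms run N5, N9, N3, C8, C4 and back to N5. The allyl group and the ethoxymethyl group end up on neighbouring ring atoms. The double bond of the allyl group carries no label and stays as drawn.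

The forecaster expected N3-C8 to form slightly ahead, with the two unsubstituted ends meeting. It reasoned that N5-C4 should lag and stay noticeably longer because it brings two substituted atoms together. It thought that both contacts would be only partly developed at the transition state. The forecaster pictured a bent azide and an alkyne just starting to lose its straight line, and it concluded that the transition state should lie roughly midway along the path. It expected that central position despite the large energy release on forming the ring.

Then the climb. The forecaster judged that no strong donor or acceptor would polarize the alkyne. It reasoned that the linear azide would have to bend and that both pi systems would have to distort before bonding became favorable. The forecaster concluded that an unactivated pair like this one would need real thermal energy. It argued that counting from the weakly bound complex would add to the barrier.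

Okay, now the calculation, geometry first. The saddle point is a true one, with a single imaginary frequency of 430i cm-1. Between the two substituted atoms the optimised structure has an N5-C4 distance of 2.18 Å at the transition state. The forecast of 2.30 Å for N5-C4 came out 0.12 Å too long, which counts as a hit. Across the ring, at the unsubstituted ends, the structure has an N3-C8 distance of 2.19 Å. The forecast of 2.15 Å for N3-C8 came out 0.04 Å too short, which counts as a hit. For scale, the finished ring has an N5-C4 distance of 1.36 Å at the product end of the path and an N3-C8 distance of 1.36 Å. In the motion over the saddle point, N5-C4 makes up 39% of the stretching of the two forming bonds in the imaginary mode, and N3-C8 makes up 61% of the stretching of the two forming bonds in the imaginary mode.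

Lengths alone are hard to read, so on to electron counts. A note on the definitions: the bond orders are of Wiberg's kind, in the IAO basis and the charges are IAO charges, at B3LYP-D3(BJ)/def2-SVP. The two new contacts carry an N5-C4 bond order of 0.27 at the transition state and an N3-C8 bond order of 0.30. The old multiple bonds stand at an N5-N9 bond order of 1.46, an N9-N3 bond order of 2.12 and a C4-C8 bond order of 2.54. How far is that along the way? N5-C4 has made 21% of its change in bond order, and N3-C8 has made 22% of its change in bond order. The two forming bonds have made 22% of their change in bond order on average, with a synchronicity of 0.98 at the transition state. As for where the transition state sits, the blind forecast that the transition state would be central does not hold: this is an early transition state. At the transition state, N3-C8 and N5-C4 are about equally far along, and along the path N3-C8 and N5-C4 change together. Along the path the bonds change in one stage.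

What about the orbitals of the two molecules? Partner A has the HOMO of partner A at -7.1 eV at B3LYP-D3(BJ)/def2-SVP and the LUMO of partner A at -0.8 eV at B3LYP-D3(BJ)/def2-SVP. Partner B has the HOMO of partner B at -7.2 eV at B3LYP-D3(BJ)/def2-SVP and the LUMO of partner B at 0.6 eV at B3LYP-D3(BJ)/def2-SVP. Pairing them across, the gap from the HOMO of partner A to the LUMO of partner B at B3LYP-D3(BJ)/def2-SVP, 7.7 eV, is larger than the gap from the HOMO of partner B to the LUMO of partner A at B3LYP-D3(BJ)/def2-SVP, 6.4 eV.

Charges next, each atom at both points. The substituted nitrogen has -0.28 e on N5 at the reactant end of the path against -0.20 e on N5 at the transition state. The terminal nitrogen has -0.21 e on N3 at the reactant end of the path against -0.17 e on N3 at the transition state. On the alkyne, the substituted carbon has -0.05 e on C4 at the reactant end of the path against -0.04 e on C4 at the transition state. Its neighbour has -0.23 e on C8 at the reactant end of the path against -0.23 e on C8 at the transition state.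

Energies now. The setting, unless another is named: electronic energy, ωB97M-V/def2-TZVP//B3LYP-D3(BJ)/def2-SVP, the gas phase, with a barrier measured from the complex of the two partners. Splitting the climb by partner is worth doing, and the 18.3 kcal/mol of electronic energy to distort partner A, the 8.7 kcal/mol of electronic energy to distort partner B and the electronic interaction energy of -16.9 kcal/mol between them add up to the barrier of 10.1 kcal/mol in electronic energy above the separated molecules at B3LYP-D3(BJ)/def2-SVP in the gas phase. Comparing the two partners, the electronic distortion energy of partner B at B3LYP-D3(BJ)/def2-SVP in the gas phase, 8.7 kcal/mol, is smaller than that of partner A, 18.3 kcal/mol. Over the whole path the ring closure comes with a -74.0 kcal/mol reaction energy at ωB97M-V/def2-TZVP//B3LYP-D3(BJ)/def2-SVP in the gas phase, in electronic energy, between the minima at the two ends of the path. For the climb itself, the calculation arrives at a barrier of 20.1 kcal/mol at ωB97M-V/def2-TZVP//B3LYP-D3(BJ)/def2-SVP in the gas phase, in electronic energy, above the complex of the two partners. The blind forecast of 25.5 kcal/mol for the barrier in electronic energy above the complex of the two partners at ωB97M-V/def2-TZVP//B3LYP-D3(BJ)/def2-SVP in the gas phase came out 5.4 kcal/mol too high.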